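As drawn, `COCc1ccc[c:4]([O:6][C:1](C)=[S:2])c1>>COCc1ccc[c:4]([S:2][C:1](C)=[O:6])c1` has O6 on the ring carbon C4, and O6 joins that ring to C1, which bears a methyl group and a double bond to S2. As drawn, from left to right, this step is a 1,3 shift of an aryl group from oxygen to sulfur in O-aryl thiono compounds.

What else does the reactant, `COCc1ccc[c:4]([O:6][C:1](C)=[S:2])c1`, carry? It has one benzene ring with two substituents. C4 holds the oxygen substituent, and a second ring carbon holds a methoxymethyl group. One ring carbon lies between those two, which places them meta to each other. Both ring carbons next to C4 carry hydrogen.

Which atoms take part? There are four: C4, O6, C1 and S2. In the reactant they form a chain with C4 at one end and S2 at the other, and its two end atoms share no bond.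

What is new in the product, `COCc1ccc[c:4]([S:2][C:1](C)=[O:6])c1`? C4-S2 forms and C4-O6 breaks, which leaves C4 bearing S2. O6-C1 rises to a double bond and C1-S2 drops to a single bond, which leaves O6 as a carbonyl oxygen on C1, with S2 as the link to the ring.

In the steps of this class one molecule passes through the saddle point; either barrier is a height above the reactant at its lowest located minimum; energies, harmonic frequencies and geometries are from B3LYP-D3(BJ)/def2-SVP, the gas ideal, 1 atm, 298.15 K. To reach a free energy of activation the electronic barrier is corrected for zero-point energy, for thermal enthalpy and, through minus the temperature times its change, for entropy. A barrier of 40.2 kcal/mol in free energy stands beside this step's electronic barrier of 41.7 kcal/mol: the correction is -1.5 kcal/mol. Among 253 steps of this class the correction runs from -1.8 kcal/mol to -0.4 kcal/mol in four cases of five, with -1.1 kcal/mol as its median; the step told here lies inside that range. Taking 1.1 kcal/mol off the electronic barrier of each of these steps gave the one in free energy to within 0.7 kcal/mol in at least four cases in five: the margin to keep. What the median correction gives here, 40.6 kcal/mol, misses the computed 40.2 kcal/mol by 0.4 kcal/mol: inside the margin.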